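Groups at the reacting atoms, straight off the drawing: `C=C[C:2]#[N+:6][O-:4].O=[N+]([O-])/[CH:1]=[CH:7]/C1CC1>>C=C[C:2]1=[N:6][O:4][C@H:1]([N+](=O)[O-])[C@H:7]1C1CC1`. In the left-hand molecule, C2 carries a vinyl group and is triple-bonded to N6. N6 bears a formal plus charge and is singly bonded to O4, which bears a formal minus charge. The vinyl group is the one substituent on this three-atom chain. The right-hand molecule is an alkene with one hydrogen on each of its two reacting carbons. C1 also carries the nitro group, attached through its nitrogen, and C7 carries the cyclopropyl group. These two groups are drawn trans across the double bond between C1 and C7.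

As drawn, from left to right, this step is a 1,3-dipolar cycloaddition of a nitrile oxide to an alkene.

Two bonds form. C2-C7 joins the carbon end of the nitrile oxide to the alkene carbon with the cyclopropyl group. O4-C1 joins the oxygen end to the alkene carbon with the nitro group. C2-N6 drops to a double bond, and C7-C1 drops to a single bond. In the calculation, C2, N6, O4, C1 and C7 make up a ring of five atoms at the saddle point.

The product contains one new five-membered ring. In it, C2 bears the vinyl group and is double-bonded to N6, and N6 and O4 are drawn uncharged. C1 now bears O4, the nitro group and a hydrogen, while C7 bears C2, the cyclopropyl group and a hydrogen. Both C1 and C7 are drawn as stereocentres.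

Both barriers are electronic energies in the gas phase, counted from the separated molecules, on geometries from B3LYP-D3(BJ)/def2-SVP.

-8.5 kcal/mol: by so much this step's barrier moves from B3LYP/def2-SVP, 19.7 kcal/mol, to B3LYP-D3(BJ)/def2-SVP, 11.2 kcal/mol.

Of its class 1,453 steps are computed alike: for them that move has a median of -7.7 kcal/mol, and eight of ten lie between -9.1 kcal/mol and -6.3 kcal/mol: this step lies inside that span.

What to allow for on a next step of this class computed alike: 1.4 kcal/mol around the barrier at B3LYP/def2-SVP with the class's median added, as in eight of ten or more of these steps.

On this step itself 19.7 kcal/mol with the median added gives 12.0 kcal/mol, 0.8 kcal/mol from the 11.2 kcal/mol at B3LYP-D3(BJ)/def2-SVP: within that allowance.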